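`c1(c[c:8](ncc1N(C)C(c1ccc(cc1)[C@H]1[C@H](NCC2CC2)C1)=O)[F:2])C.c1ccc(cc1)[S-:3]`

In the substrate C8 carries F2 and is bonded directly to the ring nitrogen, and in the thiophenolate S3 bears the formal negative charge and sits on a phenyl ring: `c1(c[c:8](ncc1N(C)C(c1ccc(cc1)[C@H]1[C@H](NCC2CC2)C1)=O)[F:2])C.c1ccc(cc1)[S-:3]>>c1c(C)c(cn[c:8]1[S:3]c1ccccc1)N(C)C(=O)c1ccc(cc1)[C@@H]1C[C@H]1NCC1CC1.[F-:2]`. The ring carbon on the other side of C8 bears one hydrogen, and a methyl group stands on the next ring carbon. The amide, the cyclopropane and the secondary amine of the substrate appear unchanged in the product. Between the two sides, C8-S3 forms and C8-F2 breaks, and the formal negative charge appears on F2. The step is an attack of an anion at a halogen-bearing aromatic carbon.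

How high is the barrier of this step? In which kind of energy is it quoted, and from which zero is it counted? How far apart do the resulting numbers lie? For these questions, the scale is gas-phase electronic energy, from the isolated molecules, save where noted. Energies and geometries were computed with the neural network potential OrbMol v2.

The step has a 5.3 kcal/mol barrier above the isolated molecules, in electronic energy. The next kind of energy on hand is free energy. The treatment of low modes after Grimme gives each vibration an entropy between that of a harmonic oscillator and that of a free rotor, the closer to the rotor the softer the vibration, and it keeps zero-point energy and enthalpy harmonic. The same saddle point then carries a 19.4 kcal/mol barrier above the separated molecules, in free energy (Grimme's treatment of low modes, at 298 K and 1 atm). Free energy instead of electronic energy raises the barrier measured from the separate molecules by 14.1 kcal/mol. The barrier is that of one initial conformer.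

From where is the barrier counted? A second choice of zero is the minimum that the two partners form with each other. Here the saddle point carries a 28.8 kcal/mol barrier above the partners' complex, in electronic energy. Counting from the complex of the two partners instead of the isolated molecules puts 23.5 kcal/mol on the electronic barrier. For free energy, this count gives a 27.6 kcal/mol barrier above the complex of the two partners, in free energy.

Where does the step lead? The step shows a reaction energy of 15.2 kcal/mol from start to end of the path, with the products still together as one complex (a count from the complex of the reactants, not from the separate molecules), in electronic energy. The potential approximates ωB97M-V with def2-TZVPD. A fit to DFT on related steps lowered the energy of the saddle point by three tenths of a kcal/mol.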